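`C/[N:2]=[C:6](\C(F)(F)F)[N:1]=[N+:8]=[N-:7]>>C[n:2]1[c:6](C(F)(F)F)[n:1][n:8][n:7]1`

`C/[N:2]=[C:6](\c1cccc([N+](=O)[O-])c1)[N:1]=[N+:8]=[N-:7]>>C[n:2]1[c:6](-c2cccc([N+](=O)[O-])c2)[n:1][n:8][n:7]1`

As drawn, from left to right, either reaction is an azide-tetrazole ring closure.

One group is swapped between these two structures: C6 carries a trifluoromethyl group in the trifluoromethyl member and a 3-nitrophenyl group in the 3-nitrophenyl member. In the 3-nitrophenyl member the benzene ring is joined directly to C6, and its nitro group stands at the meta position of that ring, away from the reacting atoms.

Each starting material is an open chain. A methyl group sits on N2, a carbon-nitrogen double bond joins N2 to C6, and C6 is also bonded to N1, the first atom of the azide chain N1, N8, N7. As drawn, that chain has a positive charge on N8 and a negative charge on N7.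

In both reactions the end of the azide chain, N7, bonds to N2, so N2-N7 forms. This is the one new bond, and no bond breaks as drawn. N2-C6 and N1-N8 drop to single bonds, and C6-N1 gains double-bond character.

The varied group sits on C6, which takes on no new bond itself. C6 is next to N2, one end of the new bond, and N2-C6 and C6-N1 meet there.

The products are five-membered tetrazole rings built from N2, C6, N1, N8 and N7, with no formal charges left on those atoms. The methyl group stays on N2, and C6 is now the ring carbon between N1 and N2, still bearing its group.

Both kinds of energy are computed on one set of geometries, optimised at B3LYP-D3(BJ)/def2-SVP, with the harmonic frequencies from there; all barriers here come from one level, B3LYP-D3(BJ)/def2-SVP, in the gas phase; at 1.0 kcal/mol or less a gap counts as too close to call; the zero of both barriers is the reactant at its lowest located minimum; a free energy here means 298.15 K and an ideal gas at 1 atm for every molecule.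

For the trifluoromethyl member the barrier in electronic energy is 14.6 kcal/mol, for the 3-nitrophenyl member it is 13.0 kcal/mol; the gap is 1.6 kcal/mol, and the lower barrier is the 3-nitrophenyl member's.

In free energy, the trifluoromethyl member has a barrier of 14.6 kcal/mol and the 3-nitrophenyl member one of 13.2 kcal/mol; between the two lies a gap of 1.4 kcal/mol, the 3-nitrophenyl member being the lower.

With the change of the kind of energy the trifluoromethyl member's barrier moves by 0.0 kcal/mol and the 3-nitrophenyl member's by +0.2 kcal/mol; taken as the 3-nitrophenyl member's barrier less the trifluoromethyl member's, the gap is -1.6 kcal/mol in electronic energy and -1.4 kcal/mol in free energy, a move of 0.2 kcal/mol.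

With 442 pairs of 386 reactions of this class counted, a single barrier moves by a median of 0.3 kcal/mol, the gap of a pair by a median of 0.1 kcal/mol, signs left aside; eight of ten gaps stay within 0.3 kcal/mol; 85 of the pairs have a gap that is called in electronic energy: in free energy the order is kept in 82 of these, turned round in none and too close to call in 3; this pair is among those counted.

Should a further pair of this class come up, the gap in electronic energy stands for the gap in free energy, give or take 0.3 kcal/mol in eight cases of ten; the barriers themselves move at least twice as far: 0.3 kcal/mol in the median against 0.1 kcal/mol; how true the harmonic treatment is lies outside these numbers.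

This pair's own move of the gap, 0.2 kcal/mol, lies within the 0.3 kcal/mol that covers eight cases of ten; the pair's order holds: the 3-nitrophenyl member has the lower barrier in electronic energy and in free energy.

How often such an estimate holds was counted on some computed cases of the class; for further cases it may hold less often.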